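`C/[CH:2]=[CH:9]/[CH:5]=[CH:8]/C.CC[C:7](C)=[S:1]`

Which bonds have to be made and broken between C2, C7, C8 and S1 can be read from the drawing: `C/[CH:2]=[CH:9]/[CH:5]=[CH:8]/C.CC[C:7](C)=[S:1]>>CC[C@:7]1(C)[C@H:2](C)[CH:9]=[CH:5][C@H:8](C)[S:1]1`. The step drawn here, read from left to right, is a hetero-Diels-Alder reaction of a diene with a thiocarbonyl compound.

The diene `C/[CH:2]=[CH:9]/[CH:5]=[CH:8]/C` is a chain of six carbons. Its two double bonds, C2-C9 and C5-C8, are joined through the single bond C9-C5, and both are drawn trans. The end carbons of the diene unit, C2 and C8, each carry a methyl group and a hydrogen, while C9 and C5 carry one hydrogen each. The partner `CC[C:7](C)=[S:1]` has C7 double-bonded to S1, and C7 carries a methyl group and an ethyl group.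

Two bonds form: C2-C7 and C8-S1. C7-S1 drops to a single bond, C2-C9 and C5-C8 each drop to a single bond, and C9-C5 rises to a double bond. The product `CC[C@:7]1(C)[C@H:2](C)[CH:9]=[CH:5][C@H:8](C)[S:1]1` has a new six-membered ring of S1 and five carbons. In it, C7 bears methyl, ethyl, C2 and S1, C2 bears methyl, hydrogen, C7 and C9, and C8 bears methyl, hydrogen, C5 and S1, all three as stereocentres.

Both barriers are electronic energies in the gas phase, counted from the separated molecules, on geometries from B3LYP-D3(BJ)/def2-SVP. At B3LYP-D3(BJ)/def2-SVP this step's barrier is 7.5 kcal/mol, at ωB97M-V/def2-TZVP 13.9 kcal/mol: a move by +6.4 kcal/mol. The moves of 148 steps computed alike in its class have the median +6.1 kcal/mol; eight of ten of those steps lie between +3.9 kcal/mol and +7.2 kcal/mol: this step lies inside that span. Take the barrier at B3LYP-D3(BJ)/def2-SVP of a next step computed alike and add the median of its class; the barrier at ωB97M-V/def2-TZVP should lie within 2.2 kcal/mol of that: of the steps counted, eight of ten or more bear that out. Before anything is added, this step's two barriers stand 6.4 kcal/mol apart; once the median is added the distance is 0.3 kcal/mol (the sum: 13.6 kcal/mol): within the allowance. The 148 steps counted do not include this step.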